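`C/[C:12](N)=[C:1](\O)[CH:11]=[O:9]>>C[C@:12]1(N)[C@H:11]2[O:9][C@:1]21O` is the first reaction on our board, and `C[C:3](C(=O)C[CH:5](O)O)=[O:7]>>C[C:3]1([OH:7])C(=O)C[C:5]1(O)O` is the second reaction. Which of the two has the higher barrier, the closure of the amino enol aldehyde to a pair of fused three-membered rings or the closure of the diketone to a cyclobutanone with a hydrogen passing from carbon to oxygen, and is the order the same in electronic energy and in free energy?

We begin with the first reaction and walk along its chain. The reactant `C/[C:12](N)=[C:1](\O)[CH:11]=[O:9]` is an open chain of four carbons. At one end we have a methyl group, and it sits on C12. C12 also bears an amino group and is joined to C1 by a double bond. C1 bears a hydroxyl group; an alkene carbon with a hydroxyl group on it, we call that an enol. The remaining bond of C1 goes to C11. C11 is the aldehyde carbon, with one hydrogen and a double bond to O9. We read an alkene and a carbonyl group as neighbours, four atoms in a row: C12, C1, C11, O9.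

Now we mark the changes. C12-C11 forms, and C1-O9 forms. C1-C12 drops to a single bond, and C11-O9 drops to a single bond. The product `C[C@:12]1(N)[C@H:11]2[O:9][C@:1]21O` has two rings of three atoms each: a cyclopropane made of three chain carbons, and an epoxide made of two of these carbons and the oxygen. The two rings share one edge, the carbon-carbon bond that already joined the aldehyde carbon to the enol carbon. The methyl, amino and hydroxyl groups stay where they were, and the aldehyde hydrogen still sits on C11. At the saddle point the reacting atoms C12, C11, O9 and C1 form a ring of four atoms. Each of them is a carbon or an oxygen.

We turn to the second reaction. The reactant `C[C:3](C(=O)C[CH:5](O)O)=[O:7]` is an open chain of five carbons. It opens with a methyl group on C3. C3 is a ketone carbon with a double bond to O7. Beside it stands a second ketone carbon, which carries no label, then a methylene group, then C5. C5 is the end of the chain and bears two hydroxyl groups and one hydrogen, H5.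

Again we mark the changes. C5-C3 forms, and the chain becomes a ring. C5-H5 breaks, O7-H5 forms, and C3-O7 drops to a single bond. The product `C[C:3]1([OH:7])C(=O)C[C:5]1(O)O` is a ring of four carbons: C3, the untouched ketone carbon, the methylene carbon and C5. O7 is now the oxygen of a hydroxyl group on C3, beside the methyl group. C5 keeps its two hydroxyl groups and has handed on its hydrogen. We count two hydroxyl groups at the start and three at the end. At the saddle point the reacting atoms C5, C3, O7 and H5 form a ring of four atoms.

Let us step back and compare the drawings. In each case a carbonyl carbon takes on a new carbon-carbon bond, the carbonyl oxygen ends up singly bonded, and an open chain ends up cyclic. The differences are many. One molecule has a nitrogen and an alkene, the other has neither. One ends as two fused rings with the oxygen in a bridge, the other as one ring with the oxygen in a hydroxyl group. We also count the bonds to hydrogen off the board: three in the methyl group, two in the amino group, one each in the hydroxyl and aldehyde groups, seven in the enol aldehyde; three in the methyl group, two in the methylene group, two in the hydroxyl groups and one at the chain end, eight in the diketone. Sorted by what the drawings show, in the second reaction a hydrogen is among the atoms whose bonds form or break, in the first reaction none is; both start from one molecule and end as one.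

All barriers here stand at ωB97M-V/def2-TZVP on geometries from B3LYP-D3(BJ)/def2-SVP in the gas phase; each barrier is counted from the minimum at the reactant end of the path. Zero-point and thermal terms come from a frequency calculation at B3LYP-D3(BJ)/def2-SVP, at 298.15 K. From electronic energy to free energy, the first reaction's barrier in kcal/mol reads 92.1 (electronic energy), 90.9 (zero-point energy added), 90.4 (enthalpy), 91.7 (free energy, harmonic, 1 atm), 91.4 (free energy, low modes after Grimme, 1 M). From electronic energy to free energy, the second reaction's barrier in kcal/mol reads 93.4 (electronic energy), 88.9 (zero-point energy added), 88.6 (enthalpy), 90.2 (free energy, harmonic, 1 atm), 89.6 (free energy, low modes after Grimme, 1 M). Moving the standard state from 1 atm to 1 M leaves both free-energy barriers as they are: in each reaction one species goes in and one saddle point comes out. What is left of the last step once the standard state is set aside, about -0.2 in the first reaction and about -0.6 kcal/mol in the second, is the low modes' treatment after Grimme.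

Setting the closure to the fused rings beside the closure to the cyclobutanone, the second reaction's barrier is the higher by 1.3 kcal/mol in electronic energy and the lower by 1.8 kcal/mol in free energy (low modes after Grimme, 1 M): the two have changed places. For the enol aldehyde and its ring of carbon and oxygen atoms, among the 2,894 reactions from one molecule with no hydrogen among the atoms whose bonds form or break, whose changing bonds close a ring of four, the zero-point step has a median of -1.9 and its first and last tenth at -3.3 and -0.8 kcal/mol: the first reaction's, -1.2 kcal/mol, lies between these two tenths. Where H5 passes from C5 to O7, the second reaction's zero-point step, -4.5 kcal/mol, lies between the first and the last tenth of the 345 reactions from one molecule, where a hydrogen goes from carbon to oxygen: median -4.1, first and last tenth -5.2 and -2.9 kcal/mol. Between the closure of heavy atoms alone and the closure that carries a hydrogen along, zero-point energy shifts the second reaction's barrier by -4.5 and the first reaction's by -1.2 kcal/mol; 3.3 kcal/mol lies between the two steps, and the lower one is the second reaction's. Counted against the bonds to hydrogen on our board, the first reaction has seven modes above 2,500 cm-1 in the reactant and seven at the saddle point; the second has eight and seven; in both the first count equals the number of bonds to hydrogen atoms. With C5-H5 the bond that breaks on the way to the cyclobutanone, of the two zero-point steps the modes above 2,500 cm-1 give -0.3 in the first reaction and -4.6 kcal/mol in the second, 4.3 kcal/mol apart, the lower in the second reaction; all other modes together give -0.9 in the first and +0.1 kcal/mol in the second. Looking beyond our two molecules, the zero-point step is the lower where a hydrogen is among the atoms whose bonds form or break, as in 79 of 100 pairs of this kind. The modes above 2,500 cm-1 are the stretches of the bonds to hydrogen; in the second reaction the hydrogen whose bond breaks has no such stretch at the saddle point, and that stretch's zero-point energy comes off the barrier.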